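Start with what the forecaster had in front of it: the two structures, the bonds that change, the level, the medium and the question. It saw no number from the calculation. So let us look at the drawing the way it did. Partner A is `CC[CH:5]=[C:9]=O`, which bears C5 and C9, and partner B is `[O:1]=[CH:2]c1cc(F)cc(F)c1`, which bears O1 and C2.

What can you read off the structures? The product carries a four-membered ring. Two bonds must form, C5-C2 and C9-O1. C5-C9 drops to a single bond, and C2-O1 drops to a single bond too. C5 bears the ethyl group, C2 bears the difluorophenyl ring, and C9 keeps its other oxygen as a carbonyl group.

What did the forecaster make of that? The forecaster reasoned that O1 would add to C9. It expected C5-C2 to trail, with the carbon-oxygen distance the shorter of the two at the saddle point. The forecaster judged that the two fluorine atoms would make O1 a poorer donor and C2 a better acceptor, and that the two effects should roughly offset. The forecaster argued that a ring of four atoms and charge gathered along the way should push the barrier up. It concluded that the transition state would be central, roughly midway between the separated molecules and the product.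

Now turn to the calculation. The path runs in one stage, and the saddle point has a single imaginary frequency of 445i cm-1. How long are the two contacts there? The calculation finds C5-C2 measuring 2.40 Å at the transition state. The forecast of 2.35 Å for C5-C2 is 0.05 Å shorter than the calculated value and counts as a hit. On the oxygen side, the optimised structure has C9-O1 measuring 1.74 Å. The forecast of 1.85 Å for C9-O1 is 0.11 Å longer than the calculated value and counts as a hit. The ring then closes with C5-C2 measuring 1.56 Å at the product end of the path and C9-O1 measuring 1.37 Å.

Bond orders are your next tool, and the charges are IAO charges and the bond orders are of Wiberg's kind, in the IAO basis. For the two new bonds you get a C5-C2 bond order of 0.26 at the transition state and a C9-O1 bond order of 0.47. The two bonds drawn double on the left of the reaction show a C5-C9 bond order of 1.38 and a C2-O1 bond order of 1.35. Put as progress, C5-C2 stands at 27% of its change in bond order, and C9-O1 stands at 45% of its change in bond order. On average the two forming bonds stand at 36% of their change in bond order, with a synchronicity of 0.75 at the transition state. Where on the path does that put the saddle point? The blind forecast that the transition state would be central does not hold: the saddle point is early.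

What does the motion across the saddle look like? C5-C2 makes up 16% of the stretching of the two forming bonds in the imaginary mode, and C9-O1 makes up 84% of the stretching of the two forming bonds in the imaginary mode. Take next the carbon that bears the ethyl group. The path opens with a charge of -0.36 e on C5 at the reactant end of the path and arrives at a charge of -0.26 e on C5 at the transition state.

Now for the energies. The level is B3LYP-D3(BJ)/def2-SVP in the gas phase and the energies are given in enthalpy, unless something else is named; a barrier is counted from the separated molecules. Which orbital pair stands closest? The gap from the HOMO of partner B to the LUMO of partner A at B3LYP-D3(BJ)/def2-SVP, 6.5 eV, is larger than the gap from the HOMO of partner A to the LUMO of partner B at B3LYP-D3(BJ)/def2-SVP, 3.9 eV. What does it cost to bend the partners into shape? The electronic distortion energy of partner A at B3LYP-D3(BJ)/def2-SVP in the gas phase, 21.4 kcal/mol, is larger than that of partner B, 6.1 kcal/mol. The 21.4 kcal/mol of electronic energy to distort partner A, the 6.1 kcal/mol of electronic energy to distort partner B and the electronic interaction energy of -8.5 kcal/mol between them add up to the barrier of 19.0 kcal/mol in electronic energy above the separated molecules at B3LYP-D3(BJ)/def2-SVP in the gas phase.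

And what lies beyond the saddle? The step as a whole comes out with a reaction energy of -27.6 kcal/mol in enthalpy between the separate, relaxed molecules of the two sides at B3LYP-D3(BJ)/def2-SVP in the gas phase. Does a continuum medium move the climb? Going from the gas phase to the SMD (solvation model based on density) continuum model of toluene at B3LYP-D3(BJ)/def2-SVP, in electronic energy, moves the barrier, counted from the separated molecules, by 0.6 kcal/mol, which counts as about the same. Swap the level on the same geometries and you meet a 25.3 kcal/mol barrier in enthalpy above the separated molecules at M06-2X/6-311+G(d,p)//B3LYP-D3(BJ)/def2-SVP in the gas phase. Another choice brings a 19.4 kcal/mol barrier in enthalpy above the separated molecules at PBE0-D3(BJ)/def2-TZVP//B3LYP-D3(BJ)/def2-SVP in the gas phase.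

So how high is the climb at the level you started from? The calculation arrives at a 19.6 kcal/mol barrier in enthalpy above the separated molecules at B3LYP-D3(BJ)/def2-SVP in the gas phase. The blind forecast of 29.0 kcal/mol for the barrier in enthalpy above the separated molecules at B3LYP-D3(BJ)/def2-SVP in the gas phase lies 9.4 kcal/mol over the calculated value.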